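Drawn structures before anything else: `c1(nc(N)sc1)/C(=N\OC[CH:2]=[CH2:8])C(N[C@H]1CN2CC(=C(N2C1=O)C(O)=O)S(C)(=O)=O)=O.c1([C:7]#[N+:9][O-:4])ccc(cc1)F>>Nc1nc(/C(=N\OC[C@H:2]2[CH2:8][C:7](c3ccc(cc3)F)=[N:9][O:4]2)C(=O)N[C@H]2CN3N(C2=O)C(=C(C3)S(=O)(C)=O)C(=O)O)cs1`. On the left are two molecules. The substrate has two five-membered rings sharing a nitrogen-nitrogen bond, with a methylsulfonyl group and a carboxylic acid on the ring double bond. An amide on the other ring carries a side chain with an aminothiazole and an allyl group on oxygen. The allyl group holds the reacting double bond, C8-C2, and C8 is the methylene end. In the fluorophenyl nitrile oxide, C7 bears the fluorophenyl ring and has a triple bond to N9, which carries the positive formal charge. O4 on N9 carries the negative one. Two bonds form: C8-C7 and C2-O4. C8-C2 turns into a single bond, and in the product C7 and N9 are joined by a double bond. The product carries a new five-membered ring on its side chain, and the rest of the substrate is drawn unchanged.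

In kind, the step is a cycloaddition of a nitrile oxide to a terminal alkene.

Now the forecast. The forecaster had the structures, the changing bonds, the method and the questions, but no number. The forecaster reasoned that a strong release of energy should give an early transition state, with both forming bonds long. It expected bond formation to run ahead at C8-C7, with C2-O4 the longer of the two. The forecaster judged the barrier by simple aryl nitrile oxides adding to terminal alkenes. It reasoned that the large polar substrate would give the dipole's aryl ring and oxygen contact at the transition state, and that such contact should offset part of the barrier. It concluded that the barrier should sit somewhat under that of the simple cases.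

Now the calculation. Behind both energies and geometries stands a neural network potential named OrbMol v2. The potential stands in for ωB97M-V/def2-TZVPD. A small network trained on like steps at the potential's target DFT level corrected both geometries and energies. For the energies here, barriers are counted from the separated molecules, as gas-phase electronic energy.

Between the two sides stands an energy of reaction of -58.2 kcal/mol, between the separated, relaxed molecules of the two sides. The climb to the transition state comes out as an 8.3 kcal/mol barrier. The blind guess of 9.0 kcal/mol for the barrier came out 0.7 kcal/mol too high. The path was traced from one starting conformer.

Next, the transition state itself. For the numbers on bonds, GFN2-xTB provided both the charges and the Wiberg bond orders. The alkene carbons show a C8-C2 bond order of 1.71 at the saddle point. The dipole has a C7-N9 bond order of 2.07 and an N9-O4 bond order of 1.37.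

Now the carbon-carbon bond that forms. The transition state shows a C8-C7 bond order of 0.26. The product has C8-C7 measuring 1.51 Å at the product end, and the optimised saddle point has C8-C7 measuring 2.17 Å at the transition state. The forecast of 2.25 Å for C8-C7 ended up 0.08 Å too long.

On to the carbon-oxygen bond. Here the transition state shows a C2-O4 bond order of 0.18. The product has C2-O4 measuring 1.44 Å at the end of the path, and the computed saddle point has C2-O4 at 2.31 Å at the saddle point. The forecast of 2.40 Å for C2-O4 ended up 0.09 Å too long.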